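`Fc1ccc([C@@H:6]2[CH2:1][CH:4]=[N:9]2)cc1>>Fc1ccc(/[CH:6]=[N:9]/[CH:4]=[CH2:1])cc1`

`Fc1ccccc1[C@H:6]1[CH2:1][CH:4]=[N:9]1>>Fc1ccccc1/[CH:6]=[N:9]/[CH:4]=[CH2:1]`

One class holds both reactions shown: taken from left to right as drawn, either one is a four-electron ring opening of a 1-azetine.

The core is the same in the 4-fluorophenyl member and the 2-fluorophenyl member: on the left-hand side of each stands a four-membered ring of three carbons and one nitrogen, with an aryl ring attached. Round that ring, C6 carries the aryl ring and one hydrogen, C1 is a methylene, C4 carries one hydrogen, and N9 links C4 back to C6. On the right-hand side of each stands an open chain: the aryl ring on C6, then N9, then C4, then a methylene end at C1. The C1-C6 bond breaks. C1-C4 rises to a double bond, N9-C6 rises to a double bond, and C4-N9 drops to a single bond. The one group changed from member to member is the fluorophenyl ring. It sits directly on C6, an atom whose bonds change, on both sides of the reaction. In the 4-fluorophenyl member the fluorine stands on the ring position opposite the carbon joined to C6; in the 2-fluorophenyl member it stands on the ring position next to that carbon.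

For both members the reaction energy is taken between the reactant and the product, each at its lowest located minimum, right-hand side less left-hand side; only the kind of energy changes; level and medium stay B3LYP-D3(BJ)/def2-SVP and the gas phase; the structures of reactants and products were optimised once, at B3LYP-D3(BJ)/def2-SVP, and their harmonic frequencies come from that level too; lower means further towards the negative; at 1.0 kcal/mol or less apart, two reaction energies are too close to call; in the free energies the temperature is 298.15 K and each molecule is an ideal gas at 1 atm.

For the reaction energy in electronic energy the calculation returns -16.2 kcal/mol for the 4-fluorophenyl member and -14.6 kcal/mol for the 2-fluorophenyl member: a difference of 1.6 kcal/mol, and the 4-fluorophenyl member lies lower.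

In free energy the reaction energy of the 4-fluorophenyl member is -17.0 kcal/mol and that of the 2-fluorophenyl member -15.8 kcal/mol; the difference comes to 1.2 kcal/mol, and the lower value belongs to the 4-fluorophenyl member.

Subtracting the 4-fluorophenyl member's reaction energy from the 2-fluorophenyl member's gives the energy of a formal exchange: the 2-fluorophenyl member's reaction forwards, the 4-fluorophenyl member's backwards.

From electronic energy to free energy, -0.8 kcal/mol is the shift of the 4-fluorophenyl member's reaction energy and -1.2 kcal/mol that of the 2-fluorophenyl member's; with its sign, the difference is +1.6 kcal/mol before and +1.2 kcal/mol after the change, 0.4 kcal/mol apart.

Within the class (313 counted pairs from 264 reactions), a reaction energy shifts by 1.5 kcal/mol in the median, a difference by 0.4 kcal/mol (sizes only); eight in ten differences change by 1.0 kcal/mol at most; for the 232 pairs that can be ranked in electronic energy, the ranking in free energy is the same in 198, reversed in none and too close to call in 34; this pair is one of the pairs counted for the class.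

For a pair of the class that was not counted, take the difference as it stands in electronic energy and use that value in free energy: eight pairs out of ten stay within 1.0 kcal/mol; in 198 of the 232 ranked pairs the lower member stays the same; single reaction energies are shifted at least twice as much, 1.5 kcal/mol against 0.4 kcal/mol in the median; agreement between the two settings is counted; the accuracy of the harmonic treatment is a separate matter.

This pair's own difference changes by 0.4 kcal/mol between the two settings, within the rule's 1.0 kcal/mol; and the 4-fluorophenyl member keeps the lower reaction energy from electronic energy to free energy.

How often such an estimate holds was counted on some computed cases of the class; for further cases it may hold less often.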